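`Br[C:7]#[N+:3][O-:8].CC(=O)/[CH:5]=[CH:9]/Cl`

What does swapping the bromine for a cyano group on C7 do to this ring closure?

Let us start with the drawings. The bromo member begins from `[O-:8][N+:3]#[C:7]Br` and the cyano member from `N#C[C:7]#[N+:3][O-:8]`, and both meet the partner `CC(=O)/[CH:5]=[CH:9]/Cl`. The varied group stands on C7, and C7 is bonded to N3, which carries O8. On the partner, C5 bears the acetyl group and C9 bears the chlorine. The new bonds are C7-C5 and O8-C9, while C5-C9 drops to a single bond and C7-N3 drops from a triple to a double bond. The varied group therefore sits on an atom that gains a bond, and the product, `CC(=O)[C@H]1C(Br)=NO[C@@H]1Cl` in the bromo case, holds a ring of five atoms.

From these structures alone, the forecaster reasoned that the acetyl group and the chlorine would leave the alkene poor in electrons. It expected the filled orbital of the dipole to meet the empty orbital of the alkene. The forecaster reasoned that a cyano group would pull density out of the dipole and lower that filled orbital. It thought that a bromine atom would have a milder effect, with its lone pairs pushing back into the dipole. The forecaster concluded that the bromo member would have the lower barrier, and it also guessed a size for the gap.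

What follows is electronic energy at ωB97M-V/def2-TZVP on geometries from B3LYP-D3(BJ)/def2-SVP in the gas phase wherever nothing else is named, with each barrier counted from the separated molecules. The blind forecast that the bromo member would have the lower barrier holds: the barrier in electronic energy above the separated molecules at ωB97M-V/def2-TZVP//B3LYP-D3(BJ)/def2-SVP in the gas phase for the cyano member, 13.1 kcal/mol, is higher than that for the bromo member, 10.5 kcal/mol. In the calculation, the barrier in electronic energy above the separated molecules at ωB97M-V/def2-TZVP//B3LYP-D3(BJ)/def2-SVP in the gas phase of the bromo member lies 2.6 kcal/mol below that of the cyano member. On the size of that gap, the blind forecast of 1.5 kcal/mol for the gap by which the bromo member would lie below the other, both barriers taken in electronic energy above the separated molecules at ωB97M-V/def2-TZVP//B3LYP-D3(BJ)/def2-SVP in the gas phase, came out 1.1 kcal/mol too small, which counts as a hit.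

Now we can look inside the two transition states. Bond orders are Wiberg bond orders in the IAO basis and charges are IAO charges, at B3LYP-D3(BJ)/def2-SVP. The bond to ask about next is C7-C5, at the carbon that carries the varied group. C7-C5 at the transition state of the bromo member, 2.25 Å, is longer than that bond at the transition state of the cyano member, 2.20 Å. Then comes the other new bond, O8-C9, along with the two carbons of the partner. The two members are about the same in the O8-C9 distance, the charge on C5 and the charge on C9, all at the transition state. For the position along the path, the transition state is early in both members.

The charges at the two ends of the dipole come next. At the carbon end, the charge on C7 at the transition state of the bromo member, -0.13 e, is more negative than that at the transition state of the cyano member, -0.01 e. At the oxygen end, the charge on O8 at the transition state of the bromo member, -0.28 e, is more negative than that at the transition state of the cyano member, -0.24 e.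

Where does the step end? For the finished rings, the reaction energy in electronic energy between the separate, relaxed molecules of the two sides at ωB97M-V/def2-TZVP//B3LYP-D3(BJ)/def2-SVP in the gas phase for the bromo member, -55.6 kcal/mol, is lower than that for the cyano member, -50.2 kcal/mol. And at the level of the geometries themselves, the barrier in electronic energy above the separated molecules at B3LYP-D3(BJ)/def2-SVP in the gas phase for the cyano member, 9.8 kcal/mol, is higher than that for the bromo member, 5.6 kcal/mol.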